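`C=[C:6]=[CH2:4].N=[C:7]=[O:3]`

Let us put the bonds on the board. C4-C7 forms and C6-O3 forms; those are the two new bonds. C4-C6 drops to a single bond, and C7-O3 drops to a single bond as well. The partners are the allene `C=[C:6]=[CH2:4]` and isocyanic acid `N=[C:7]=[O:3]`, and what we draw on the right is `[H]/N=[C:7]1\[O:3][C:6](=C)[CH2:4]1`, a ring of four atoms that keeps a methylene group outside the ring on C6 and an imine nitrogen outside the ring on C7.

So C4 is a terminal carbon of the allene and C6 is its central carbon, while C7 and O3 are the carbon and the oxygen of the other molecule. At the saddle point the reacting atoms C4, C6, O3 and C7 form a ring of four atoms. The saddle point and the minima on both sides of it are optimised at B3LYP-D3(BJ)/def2-SVP, and every other level we look at is a single point on those geometries.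

What do we want to know? How high is the barrier at the geometry's own level? What does each of the other levels give for the same step? And by how much does each of them differ from the geometry's own level?

We need a convention before any energy goes on the board: what follows is electronic energy at B3LYP-D3(BJ)/def2-SVP in the gas phase wherever nothing else is named, with each barrier counted from the separated molecules.

For the barriers we take the levels in turn by name, and on the geometries optimised at B3LYP-D3(BJ)/def2-SVP, the saddle point's and those of the minima on both sides, the barrier in electronic energy above the separated molecules in the gas phase comes to 51.4 kcal/mol at B3LYP-D3(BJ)/def2-SVP, 55.1 kcal/mol at B3LYP/def2-SVP, 54.6 kcal/mol at M06-2X/def2-TZVP and 52.4 kcal/mol at ωB97M-V/def2-TZVP.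

Now the shifts against the geometry's own level, in the same order. We begin with the level that keeps the basis set: in electronic energy in the gas phase, the change from B3LYP-D3(BJ)/def2-SVP to B3LYP/def2-SVP//B3LYP-D3(BJ)/def2-SVP raises the barrier, counted from the separated molecules, by 3.6 kcal/mol. Next on the board, in electronic energy in the gas phase, the change from B3LYP-D3(BJ)/def2-SVP to M06-2X/def2-TZVP//B3LYP-D3(BJ)/def2-SVP raises the barrier, counted from the separated molecules, by 3.2 kcal/mol. And for the remaining level, in electronic energy in the gas phase, the change from B3LYP-D3(BJ)/def2-SVP to ωB97M-V/def2-TZVP//B3LYP-D3(BJ)/def2-SVP moves the barrier, counted from the separated molecules, by 0.9 kcal/mol, which counts as about the same.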